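`[CH2:5]=[N+:7]=[N-:9].CS(=O)(=O)[C:3](C)=[CH2:1]`

Do C5-C3 and N9-C1 have to be made, and what has to be given up, in `[CH2:5]=[N+:7]=[N-:9].CS(=O)(=O)[C:3](C)=[CH2:1]>>CS(=O)(=O)[C@:3]1(C)[CH2:5][N:7]=[N:9][CH2:1]1`? The step drawn here, read from left to right, is a 1,3-dipolar cycloaddition of a diazo compound to an alkene.

What are the two molecules on the left? The first is diazomethane, a chain of three heavy atoms: C5 carries two hydrogens and is joined to N7, and N7 is joined to the end atom N9. As drawn, N7 bears a positive formal charge and N9 a negative one. The second is an alkene with a double bond between C1, which carries two hydrogens, and C3. C3 carries a methyl group and a methylsulfonyl group, whose sulfur holds two oxygens and a second methyl group.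

What stands on the right? It is one neutral molecule, `C[C:3]1(S(C)(=O)=O)[CH2:5][N:7]=[N:9][CH2:1]1`, with a ring of five atoms: C3, C5, N7, N9 and C1 in that sequence. N7 and N9 are joined by a double bond, and neither bears a formal charge.

Which bonds change? C5-C3 forms between the diazo carbon and the carbon bearing the sulfonyl group. N9-C1 forms between the end nitrogen and the other alkene carbon. C5-N7 drops to a single bond. C3-C1 drops to a single bond.

Both levels are run on one set of geometries, from B3LYP-D3(BJ)/def2-SVP; the comparison is of electronic energies in the gas phase; reaction energies are differences between the separate, relaxed molecules of the two sides. From B3LYP-D3(BJ)/def2-SVP to B3LYP-D3(BJ)/def2-TZVP this step's reaction energy goes from -35.9 kcal/mol to -30.0 kcal/mol: a shift of +5.9 kcal/mol. Within the class, over 719 counted steps, the median shift is +4.7 kcal/mol, with eight of ten between +3.8 kcal/mol and +6.3 kcal/mol; this step is among those counted and lies inside that span. On a further step of the class, the reaction energy at B3LYP-D3(BJ)/def2-TZVP is estimated as the one at B3LYP-D3(BJ)/def2-SVP plus 4.7 kcal/mol; the margin is 1.6 kcal/mol, that span's farthest reach from its median; that margin is on the change of level alone. This step by the rule: -35.9 kcal/mol plus 4.7 kcal/mol comes to -31.2 kcal/mol, against -30.0 kcal/mol at B3LYP-D3(BJ)/def2-TZVP, 1.2 kcal/mol away, inside the margin. B3LYP-D3(BJ)/def2-TZVP puts this step's reaction energy too high: on the same geometries ωB97M-V/def2-TZVP gives -39.4 kcal/mol.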